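Two small partners, with every group on view: `C/[N:9]=[N+:2](\C)[N-:1]C(=O)C(F)(F)F.C[C:5]#[CH:6]>>C[N:9]1[N:2](C)[N:1](C(=O)C(F)(F)F)[CH:6]=[C:5]1C`. On the left stands a chain of three nitrogens. N9 at one end carries a methyl group and is joined by a double bond to N2, the middle nitrogen, which carries a second methyl group and the formal plus charge. N1 at the other end carries the formal minus charge and is bonded to the carbonyl carbon of a trifluoroacetyl group, whose three fluorines are all on the next carbon along. The other partner is propyne. C5 of its triple bond carries the methyl group, and C6 carries a hydrogen. Each partner therefore has two ends that are easy to tell apart: the nitrogen chain has a methyl end and an acyl end, and the triple bond has a methyl end and a hydrogen end.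

The product shows how the ends pair up. Two bonds form, N9-C5 and N1-C6, so the methyl end of the chain meets the methyl end of the triple bond, and the acyl nitrogen meets the carbon with the hydrogen. N9-N2 drops to a single bond. C5-C6, a triple bond in propyne, is a double bond in the product, and it is the one double bond of the ring. That ring has five atoms: N9, N2, N1, C6 and C5, with the three nitrogens in a row. Every group stays on the atom that carried it, and as drawn the product has neither formal charge.

What I want to know is how high the barrier is on the way to that ring. No structure was relaxed in a solvent: each number there rests on single points at the gas-phase geometries and is set against the gas phase; energies are electronic, at B3LYP-D3(BJ)/def2-SVP, the barrier counted from the complex of the two partners; 0.5 kcal/mol or less counts as about the same. For this step the calculation finds a barrier of 17.5 kcal/mol in the gas phase. With the conductor-like model, acetonitrile raises the barrier by 1.4 kcal/mol; toluene raises it by 0.8 kcal/mol. With SMD, acetonitrile raises the barrier by 1.0 kcal/mol; toluene lowers it by 0.2 kcal/mol: the second counts as about the same as in the gas phase. The two continuum models part most for toluene: SMD gives a barrier 1.0 kcal/mol lower than the conductor-like model. By charge is meant the IAO charge. The labelled atoms are N9, N2 and N1 of the nitrogen chain and C5 and C6 of the triple bond: N9-C5 and N1-C6 form, N9-N2 drops to a single bond and C5-C6 drops to a double bond. At the transition state the labelled atoms bear 0.26 e less charge, signs aside, than at the reactant end of the path. Of every 100 steps computed alike whose labelled atoms bear over 0.10 e less charge, signs aside, at the transition state, acetonitrile in the conductor-like model lowers the barrier in 31, leaves it about the same in 35 and raises it in 34: this step is one of the 34 with the higher barrier; in SMD acetonitrile raises this step's barrier.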